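Let us read the two molecules before anything moves. The azide is `N#CC[N:9]=[N+:5]=[N-:3]`. Its three nitrogens stand in a row, N9, N5, N3. N9 is the end that carries a methylene group, and that methylene group carries a cyano group. N5 in the middle is drawn with a positive formal charge, and N3 at the free end with a negative one. The alkyne is `CCO[C:7]#[CH:2]`. What sits on its two triple-bonded carbons? C7 bears the ethoxy oxygen, and C2 bears only a hydrogen.

Now look at the product, `CCO[c:7]1[n:3][n:5][n:9](CC#N)[cH:2]1`. It holds a ring of five atoms. Who is joined to whom? N9 is now a neighbour of C2, and N3 is a neighbour of C7. So the bonds to be made are these: N9-C2 forms, and N3-C7 forms. The substituted nitrogen goes to the carbon with the hydrogen, and the free nitrogen end goes to the carbon with the ethoxy group. The whole change is `N#CC[N:9]=[N+:5]=[N-:3].CCO[C:7]#[CH:2]>>CCO[c:7]1[n:3][n:5][n:9](CC#N)[cH:2]1`.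

That leaves you with questions which the drawings alone leave open. Where on the path does the transition state lie? How far have N9-C2 and N3-C7 each come there? How high is the barrier? And does the path pass through one stage or several?

Two conventions come in at this point. On the bonds, by bond order is meant the Wiberg bond order in the IAO basis, by charge the IAO charge. On the energies, what follows is electronic energy at B3LYP-D3(BJ)/def2-SVP in the gas phase wherever nothing else is named, with each barrier counted from the complex of the two partners.

Start at the reactant end and watch the two gaps between nitrogen and carbon. In the calculation, 2% into the stretch of the path in which the bonds change, the electronic energy at B3LYP-D3(BJ)/def2-SVP in the gas phase stands at 14.6 kcal/mol above the complex of the two partners; N9-C2 is 2.43 Å long (bond order 0.08), N3-C7 is 2.58 Å long (0.07).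

Where is the top? The computed path answers that the transition state comes at 24% of the stretch of the path in which the bonds change. Judged by how far the bond changes have come, the transition state is early. And the two new bonds at that place? There N9-C2 and N3-C7 are about equally far along at the transition state.

How much energy does the top cost? The path itself has a barrier in electronic energy above the complex of the two partners at B3LYP-D3(BJ)/def2-SVP in the gas phase that comes to 20.1 kcal/mol. On the same geometries, a second method yields a barrier in electronic energy above the complex of the two partners at ωB97M-V/def2-TZVP//B3LYP-D3(BJ)/def2-SVP in the gas phase that comes to 24.7 kcal/mol.

Is there a pause anywhere on the way, a place where one bond is made and the other waits? As for the shape, along the path the bonds change in one stage. You can also ask where each bond reaches its midpoint. For one of them, N9-C2 is half changed at 46% of the stretch of the path in which the bonds change, and for the other, N3-C7 is half changed at 54% of that stretch.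

Now move on toward the product end and look again at the same two distances, and at the energy that goes with them. On that side of the path, 74% into the stretch of the path in which the bonds change, the electronic energy at B3LYP-D3(BJ)/def2-SVP in the gas phase stands at 31.1 kcal/mol below the complex of the two partners; N9-C2 is 1.61 Å long (bond order 0.96), N3-C7 is 1.71 Å long (0.90).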